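What can be read off the drawing before any number is asked for? The reactant `N[C:5]1=[N:1][N:7]=[N:9]C1` is a ring of five atoms. C5 carries an amino group and is drawn with a double bond to N1. N1 is joined to N7, and N7 is drawn with a double bond to N9. N9 is attached to a methylene carbon, which in turn is attached to C5 and so closes the ring. The product `N[C:5]12C[N:9]1[N:7]=[N:1]2` keeps every one of these links and adds one. C5-N9 forms. C5-N1 drops to a single bond, N7-N1 rises to a double bond, and N7-N9 drops to a single bond. C5 now has four single bonds and is shared by two small rings: a ring of three atoms with the methylene carbon and N9, and a ring of four atoms with N9, N7 and N1.

What would one guess from this alone? The forecaster reasoned that the starting ring is delocalized and at ease, and that the product gives all of this up for two pinched small rings. It expected the step to run against the energy, so the transition state should look like the bicycle and come late. The forecaster judged that closing the ring across its diagonal should be costly, and it guessed a barrier to suit. The forecaster argued that only one bond forms and that the shift of the double bonds should go along with it, so the path should have a single event.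

To test any of this, a convention is needed: what follows is electronic energy at B3LYP-D3(BJ)/def2-SVP in the gas phase wherever nothing else is named, with each barrier counted from the minimum at the reactant end of the path. A measure of bonding is needed as well: by bond order is meant the Wiberg bond order in the IAO basis.

How high is the top, and where do C5 and N9 stand there? For the molecule at its summit the calculation finds that 44% into the stretch of the path in which the bonds change, the electronic energy at B3LYP-D3(BJ)/def2-SVP in the gas phase stands at 67.5 kcal/mol above the minimum at the reactant end of the path; C5-N9 is 1.86 Å long (bond order 0.51). For the climb the calculation gives a barrier of 67.5 kcal/mol in electronic energy above the minimum at the reactant end of the path at B3LYP-D3(BJ)/def2-SVP in the gas phase, and beside it stands a barrier of 65.5 kcal/mol in electronic energy above the minimum at the reactant end of the path at ωB97M-V/def2-TZVP//B3LYP-D3(BJ)/def2-SVP in the gas phase. On the height, the blind forecast of 45.0 kcal/mol for the barrier in electronic energy above the minimum at the reactant end of the path at B3LYP-D3(BJ)/def2-SVP in the gas phase came out 22.5 kcal/mol too low.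

Is that summit close to the product end of the bond changes? On its place, the blind forecast that the transition state would be late does not hold: judged by how far the bond changes have come, the transition state is central.

What is left to happen beyond the top? The thing to watch is the new bond of the three-membered ring, and the calculation finds that 78% into the stretch of the path in which the bonds change, the electronic energy at B3LYP-D3(BJ)/def2-SVP in the gas phase stands at 63.8 kcal/mol above the minimum at the reactant end of the path; C5-N9 is 1.68 Å long (bond order 0.72).

Does anything along the way split the event into parts? On the shape of the path, the blind forecast that the path would run in one stage holds: along the path the bonds change in one stage.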